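The forecaster thought first of where the unpaired electron would land in this reaction: `n1n(C)c(cc1C(F)(F)F)C(Nc1ccc(S(c2cccc[c:6]2[CH:3]=[CH2:1])(=O)=O)cc1)=O.C1CC[CH:4]CC1>>c1(C(F)(F)F)cc(C(=O)Nc2ccc(S(c3cccc[c:6]3[CH:3][CH2:1][CH:4]3CCCCC3)(=O)=O)cc2)n(n1)C`. The change drawn is an addition of a carbon radical to the methylene carbon of a vinyl arene. On the drawing, C1 is the methylene carbon of the vinyl group, C3 is the vinyl carbon joined to ring carbon C6, and C4 is the radical carbon of the cyclohexane ring. As drawn, C1-C4 forms and C1-C3 turns into a single bond.

The forecaster reasoned that the electron would end up on C3, where the ring could spread it out as a benzylic radical. It expected a strongly exothermic step, since a new single bond would replace a pi bond and a reactive alkyl radical would become a stabilized benzylic one. The forecaster concluded that the transition state should be early, with a long forming bond. The sulfonyl group beside the vinyl group should lower the acceptor orbital of the alkene and give the cyclohexyl radical a polar match. The forecaster reasoned that a twist of the vinyl group out of the ring plane could work partly against this. Attack at the remote carbon C1 should meet only minor hindrance from the sulfonyl group, although a secondary radical would be somewhat more hindered than a primary one. The forecaster pictured the partners held by dispersion, with the cyclohexyl ring resting against the aromatic sulfone. It reasoned that some of that contact would be lost at the saddle point, and it expected that loss to add to the barrier.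

A chemist reading the result wants the height of the barrier next. As a note for reading the energies, barriers count from the two partners' complex, in gas-phase electronic energy. The neural network potential OrbMol v2 gave energies and geometries.

The calculation arrives at a barrier that comes to 7.3 kcal/mol. The blind forecast of 6.5 kcal/mol for the barrier lay 0.8 kcal/mol too low. For the step as a whole, it reports a reaction energy of -28.1 kcal/mol between the path's two minima. The start is one located arrangement of the partners, in one conformer, which need not be the lowest.

Now the bonds. The vinyl group has C1-C3 of length 1.33 Å at the start of the path and C3-C6 measuring 1.48 Å at the path's start. The new bond appears with C1-C4 measuring 1.55 Å in the path's last minimum, beside C1-C3 of length 1.49 Å at the path's product end and C3-C6 measuring 1.41 Å at the path's end. Between those pictures stands C1-C3 measuring 1.35 Å at the saddle point, with C3-C6 at 1.46 Å in the transition state. For the forming bond, the answer is C1-C4 measuring 2.35 Å in the transition state. The guess of 2.32 Å for C1-C4 came out 0.03 Å too short. The potential was trained to match ωB97M-V in def2-TZVPD.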